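`C/[CH:3]=[CH:6]/[CH2:4][B-:2](F)(F)[N+:8](C1CC1)=[CH2:9]>>C[C@H:3]([CH2:9][N:8](C1CC1)[B:2](F)F)[CH:6]=[CH2:4]`

`COC(OC)[N+:8](=[CH2:9])[B-:2](F)(F)[CH2:4]/[CH:6]=[CH:3]/C>>COC(OC)[N:8]([CH2:9][C@@H:3](C)[CH:6]=[CH2:4])[B:2](F)F`

Read from left to right, both reactions drawn here are of one class: each is a transfer of the allyl group from boron to the imine carbon within the adduct of an allylborane with an imine, over a ring of six, giving an aminoborane.

The single change between the two structures is the group on N8: the cyclopropyl member carries a three-membered carbon ring there, bonded through one ring carbon, and the dimethoxymethyl member carries a carbon bearing one hydrogen and two methoxy groups. Everything else is common to both reactants. B2 bears two fluorines and a formal negative charge; N8 bears a formal positive charge and is double-bonded to the methylene carbon C9. B2 is also bonded to C4, the start of a chain in which C4 is joined to C6, C6 is double-bonded to C3, and C3 bears a methyl group. In both reactions the C3-C9 bond forms and the C4-B2 bond breaks. In the same step C6-C4 rises to a double bond, while C3-C6 and N8-C9 each drop to a single bond. The changed group sits directly on N8, an atom of the reacting ring, next to C9 and B2, the atoms that hold the forming and the breaking bond. Each product is a neutral aminoborane: N8 carries the changed group, a difluoroboryl group at B2, and C9, now bonded to C3; C3 bears the methyl group and a vinyl group made of C6 and C4.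

At 1.0 kcal/mol or less a gap counts as too close to call; the energies in both media rest on the geometries optimised in the gas phase; electronic energy and the level B3LYP-D3(BJ)/def2-SVP apply to every barrier here; both members' barriers are counted from the reactant at its lowest located minimum. In the gas phase, the cyclopropyl member has a barrier of 6.6 kcal/mol and the dimethoxymethyl member one of 2.2 kcal/mol; the gap is 4.4 kcal/mol, and the lower barrier is the dimethoxymethyl member's. The barriers in a conductor-like polarizable continuum model of toluene are 7.7 kcal/mol for the cyclopropyl member and 2.5 kcal/mol for the dimethoxymethyl member: the two lie 5.2 kcal/mol apart, and the dimethoxymethyl member has the lower barrier. The barriers move by +1.1 kcal/mol for the cyclopropyl member and by +0.3 kcal/mol for the dimethoxymethyl member between the gas phase and the conductor-like model of toluene; the dimethoxymethyl member's barrier less the cyclopropyl member's makes a gap of -4.4 kcal/mol before the change and of -5.2 kcal/mol after, a move of 0.8 kcal/mol. For the 182 pairs counted in this class, which 134 reactions make up, a barrier's move has a median size of 1.1 kcal/mol, a gap's move one of 0.3 kcal/mol, and eight of ten gaps move by no more than 0.6 kcal/mol; of the 117 pairs with a called gap in the gas phase the order is the same in the conductor-like model of toluene for 110, the other way round for none and too close to call for 7; this pair is among those counted. Should a further pair of this class come up, take the gap in the gas phase as the estimate of the gap in the conductor-like model of toluene, usually to within 0.6 kcal/mol; against a gap's 0.3 kcal/mol, a barrier's own median move is 1.1 kcal/mol: twice as much or more; what is counted is what the change of medium does to a pair's gap, not the error of the continuum model. Worked on this pair: a move of 0.8 kcal/mol, beyond the allowance of 0.6 kcal/mol; the dimethoxymethyl member has the lower barrier in the gas phase and in the conductor-like model of toluene alike: the order holds.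

How often such an estimate holds was counted on some computed cases of the class; for further cases it may hold less often.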